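`C[C:2]1(C)[CH:6]=[CH:9][C:5](C=O)=[CH:8][S:3]1>>C[C:2](C)=[CH:6]/[CH:9]=[C:5](/C=O)[CH:8]=[S:3]`

`CC[C:5]1=[CH:8][S:3][C:2](C)(C)[CH:6]=[CH:9]1>>CC/[C:5]([CH:8]=[S:3])=[CH:9]/[CH:6]=[C:2](C)C`

The two reactions shown share their class: either one, taken from left to right as drawn, is a six-electron ring opening of a 2H-thiopyran, in which the bond from sulfur to the saturated ring carbon breaks, to an open-chain thiocarbonyl compound with a cis middle double bond.

The single change between the two structures is the group on C5: the formyl member has a formyl group there, the ethyl member an ethyl group. On the left-hand side of each reaction stands a six-membered ring with one sulfur atom. Read round from sulfur, the ring atoms are S3, C2, C6, C9, C5 and C8; C2 carries two methyl groups, and C6-C9 and C5-C8 are the double bonds of the ring. On the right-hand side stands an open chain, with S3 at one end, as the sulfur of a thiocarbonyl group, and C2 at the other. S3-C2 breaks. S3-C8 rises to a double bond, C2-C6 rises to a double bond and C9-C5 rises to a double bond. C6-C9 drops to a single bond, and C5-C8 drops to a single bond. The changed group stands directly on an atom whose bonds change. On the left-hand side, C5 is one end of the C5-C8 double bond; on the right-hand side, it is one end of the C9-C5 double bond and next to C8, the thiocarbonyl carbon. On both sides, C5 is two bonds from S3 and three from C2.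

The same structures, those optimised in the gas phase, are used in both media; only the medium changes; the reaction energies stay electronic and at B3LYP-D3(BJ)/def2-SVP; one definition serves both members: right-hand side less left-hand side, taken between the reactant and the product, each at its lowest located minimum; a difference of 1.0 kcal/mol or less is too close to call; above that, the lower reaction energy is the more negative or less positive one.

The reaction energies in the gas phase are 12.9 kcal/mol (the formyl member) and 10.5 kcal/mol (the ethyl member): a difference of 2.4 kcal/mol, and the ethyl member lies lower.

The formyl member's reaction energy in a conductor-like polarizable continuum model of acetonitrile amounts to 10.9 kcal/mol, the ethyl member's to 8.4 kcal/mol; the difference comes to 2.5 kcal/mol, and the lower value belongs to the ethyl member.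

Subtracting the formyl member's reaction energy from the ethyl member's gives the energy of a formal exchange: the ethyl member's reaction forwards, the formyl member's backwards.

From the gas phase to the conductor-like model of acetonitrile, -2.0 kcal/mol is the shift of the formyl member's reaction energy and -2.1 kcal/mol that of the ethyl member's: the difference goes from -2.4 kcal/mol to -2.5 kcal/mol, a change of 0.1 kcal/mol.

In this class, where 222 pairs of 205 reactions are counted, the median shift of a reaction energy is 1.5 kcal/mol in size, the median change of a difference 0.6 kcal/mol; eight in ten differences change by 1.3 kcal/mol or less; a lower member can be named in the gas phase in 181 pairs: in the conductor-like model of acetonitrile the same member is lower in 173, the other in none, and the call is too close in 8; this pair was itself counted.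

If a further pair from the class is to be judged, take the difference as it stands in the gas phase and use that value in the conductor-like model of acetonitrile: eight pairs out of ten stay within 1.3 kcal/mol; the lower member stays the lower in 173 of 181 pairs that can be ranked; the 0.6 kcal/mol of a difference compares with 1.5 kcal/mol for a reaction energy on its own: at least double; what is measured is the change of medium, not the error of the continuum model.

This pair's own difference changes by 0.1 kcal/mol between the two settings, within the rule's 1.3 kcal/mol; the ethyl member stays the lower member, in the gas phase and in the conductor-like model of acetonitrile.

How often such an estimate holds was counted on some computed cases of the class; for further cases it may hold less often.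

The gas-phase reaction energies are better taken from ωB97M-V/def2-TZVP, which on the same geometries gives +19.1 kcal/mol for the formyl member and +17.5 kcal/mol for the ethyl member.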